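`Fc1ccc(/[CH:1]=[CH:4]\[CH2:7][O:8][C:3]#[N:6])cc1`

In the drawn substrate a para-fluorophenyl ring sits on C1, C1 is double-bonded to C4, C4 is joined to the methylene carbon C7, and C7 carries O8 of the cyanate group, whose carbon C3 is triple-bonded to N6. The step as drawn is `Fc1ccc(/[CH:1]=[CH:4]\[CH2:7][O:8][C:3]#[N:6])cc1>>Fc1ccc([C@@H:1]([N:6]=[C:3]=[O:8])[CH:4]=[CH2:7])cc1`. As drawn, from left to right, this step is a [3,3]-sigmatropic rearrangement of an allylic cyanate or thiocyanate to an isocyanate or isothiocyanate. On the right of the arrow, C1 carries the ring, one hydrogen and N6 of the isocyanate group, while C4 and C7 make up a vinyl group. Read across the arrow, N6-C1 forms and O8-C7 breaks. C7-C4 rises to a double bond, C4-C1 drops to a single bond, C3-O8 rises to a double bond, and C3-N6 drops from a triple to a double bond. The reacting atoms C1, C4, C7, O8, C3 and N6 form a ring of six atoms at the transition state.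

The forecaster reasoned that a single transition state with no intermediate would give a path in one stage. The forecaster pictured a polarized transition state, with the carbon-oxygen bond stretched and the allyl fragment carrying partial cationic charge. It concluded that O8-C7 would change first and that N6-C1 would lag. The forecaster reasoned that a strongly downhill step should have an early transition state. The forecaster inferred a figure for the barrier from the class of the step and from the aryl ring on C1.

The reaction can now be followed along its path. Here the level is B3LYP-D3(BJ)/def2-SVP in the gas phase, energies are told in electronic energy and a barrier is measured from the minimum at the reactant end of the path, save where something else is named. By bond order is meant the Wiberg bond order in the IAO basis, by charge the IAO charge. The two bonds to watch are N6-C1 and O8-C7. 1% of the way along the stretch of the path in which the bonds change, the electronic energy at B3LYP-D3(BJ)/def2-SVP in the gas phase lies 5.7 kcal/mol above the minimum at the reactant end of the path; N6-C1 measures 2.88 Å (bond order 0.01), O8-C7 measures 1.54 Å (0.78).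

Where does the transition state lie? The transition state is reached at 29% of the stretch of the path in which the bonds change. The blind forecast that the transition state would be early holds: the two forming and breaking bonds have made 37% of their change in bond order at the transition state, on average: by that measure (under 40% early, over 60% late) it is early; where it lies on the way, in per cent of the stretch, is another measure.

The climb to the transition state comes out as an 18.1 kcal/mol barrier in electronic energy above the minimum at the reactant end of the path at ωB97M-V/def2-TZVP//B3LYP-D3(BJ)/def2-SVP in the gas phase. Beside it stands a 13.2 kcal/mol barrier in electronic energy above the minimum at the reactant end of the path at B3LYP-D3(BJ)/def2-SVP in the gas phase. The blind forecast of 22.0 kcal/mol for the barrier in electronic energy above the minimum at the reactant end of the path at B3LYP-D3(BJ)/def2-SVP in the gas phase proved 8.8 kcal/mol too high.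

Do N6-C1 and O8-C7 change together or one after the other? The blind forecast that O8-C7 would change before N6-C1 along the path holds: along the path N6-C1 lags behind O8-C7. O8-C7 has made half of its change by 23% of the stretch of the path in which the bonds change, and N6-C1 has made half of its change by 66% of that stretch. As for the form of the path as a whole, the blind forecast that the path would run in one stage holds: along the path the bonds change in one stage.

N6-C1 and O8-C7 come up once more at a point on the far side of the transition state. 51% of the way along the stretch of the path in which the bonds change, the electronic energy at B3LYP-D3(BJ)/def2-SVP in the gas phase lies 10.0 kcal/mol above the minimum at the reactant end of the path; N6-C1 measures 2.27 Å (bond order 0.31), O8-C7 measures 2.38 Å (0.13). The path goes on beyond the point at 51% of that stretch: the energy there is still 38.6 kcal/mol above the minimum at the product end of the path. The step has a reaction energy that comes to -28.6 kcal/mol in electronic energy between the minima at the two ends of the path at B3LYP-D3(BJ)/def2-SVP in the gas phase.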